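Which groups sit at the reacting atoms? In `[N-:7]=[N+:1]=[O:2].COC(=O)C1=CC(=O)[CH:3]=[CH:4]C1=O>>COC(=O)C1=CC(=O)[C@@H:3]2[O:2][N:1]=[N:7][C@@H:4]2C1=O`, C3 and C4 are two ring carbons of the second molecule, joined by a double bond and each bearing one hydrogen. That molecule is a quinone: a six-membered carbon ring with two ketone carbonyl groups facing each other across the ring. Each of C3 and C4 has one of these carbonyl carbons as its ring neighbour.

Where does the remaining substituent stand? A methyl ester group sits on the other double bond of the ring, at the carbon bonded to the carbonyl carbon that neighbours C4. The second carbon of that double bond bears a hydrogen and is bonded to the carbonyl carbon that neighbours C3. The two ends of the reacting double bond therefore differ as drawn: C4 lies on the side of the ester group, and C3 on the side of the ring hydrogen.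

What is the partner? It is a chain of three atoms with no substituent. N7 at one end carries a formal negative charge, N1 in the middle carries a formal positive charge, and O2 at the other end carries none.

The step drawn here, read from left to right, is a 1,3-dipolar cycloaddition of nitrous oxide to an alkene.

Which bonds change? Two bonds form, O2-C3 and N7-C4, so the oxygen end of the chain goes to the carbon on the side of the ring hydrogen, and the nitrogen end goes to the carbon on the side of the ester group. O2-N1 drops to a single bond, and C3-C4 drops to a single bond. N7-N1 is drawn as a double bond on both sides. The formal charges of the chain are absent from the product.

What does the product look like? A new ring runs from C3 through O2, N1, N7 and C4 back to C3, fused to the quinone ring at C3-C4. C3 and C4 each keep their hydrogen, and the two carbonyl groups, the ester group and the other ring double bond stand as they did.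

What shape do the reacting atoms take on the way? At the saddle point, O2, N1, N7, C4 and C3 form a ring of five atoms.

A bond's progress is the share made of its change in Wiberg bond order from end to end of the path; the energies, electronic, in the gas phase, at B3LYP-D3(BJ)/def2-SVP, count from the complex of the two partners. 29.9 kcal/mol up to the saddle point, +8.6 kcal/mol from end to end of the path. The saddle point has O2-C3 at 2.01 Å (bond order 0.38) and N7-C4 at 1.94 Å (bond order 0.48).

On the mean the two forming bonds have come 46% of their way at the saddle point; the 71 steps of its class computed alike show a median of 42%, eight of ten between 39% and 46%: this step lies at the upper edge of that span. Cut in two at their median reaction energy, +0.9 kcal/mol, these steps part so: the half with the lower reaction energies has its saddle points at a median of 40%, the other half at 44%: in this class the bonds have come less far at the saddle points of the steps with the lower reaction energies; this step is of the half with the higher reaction energies. The 87 classes computed alike, cut in three by their median reaction energies: in the most downhill third (-107.9 kcal/mol to -31.5 kcal/mol) the classes' saddle points lie at a median of 27%, in the middle third at 39%, in the third at the uphill end (-9.5 kcal/mol to +39.7 kcal/mol) at 51%; this step's class, at +0.9 kcal/mol, is of the last third; for related steps textbooks know this direction, the more downhill the earlier the saddle point, as the Hammond postulate. For steps of this kind the more reliable ωB97M-V/def2-TZVP puts the reaction energy about 6 kcal/mol lower than B3LYP-D3(BJ)/def2-SVP does, which would make it about +3 kcal/mol for this step. At ωB97M-V/def2-TZVP the median reaction energy for this step's class would be about -5 kcal/mol in place of +0.9 kcal/mol, so over half of the steps counted for it are downhill, not uphill.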